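`C[N:9]1[CH2:1][C@@:5](C)(c2cccc(F)c2)[C:6]1=O`

Reading the drawing, reacting atoms first: N9 carries a methyl group, C5 carries a methyl group and a meta-fluorophenyl group, C1 is a methylene, and C6 is a carbonyl carbon with its oxygen. The step as drawn: `C[N:9]1[CH2:1][C@@:5](C)(c2cccc(F)c2)[C:6]1=O>>C[N:9]=[C:6]=O.C[C:5](c1cccc(F)c1)=[CH2:1]`. The step drawn here, read from left to right, is a [2+2] cycloreversion of a beta-lactam to an alkene and an isocyanate. The reactant `C[N:9]1[CH2:1][C@@:5](C)(c2cccc(F)c2)[C:6]1=O` is a single molecule built on a four-membered ring of N9, C1, C5 and C6. Going round it, C1 is joined to N9 and to C5, and C6 closes the ring between C5 and N9. That makes N9 an amide nitrogen and C5 a quaternary stereocentre, with its configuration given in the drawing. Two ring bonds break, and they share no atom: C5-C6 breaks and C1-N9 breaks. Two molecules come out, one built on C1 and C5, the other on N9 and C6. In the alkene `[CH2:1]=[C:5](C)c1cccc(F)c1`, C5-C1 rises to a double bond, with C1 as a methylene end and C5 bearing the methyl and aryl groups. In the isocyanate `C[N:9]=[C:6]=O`, N9-C6 rises to a double bond, and C6 now carries double bonds to N9 and to its oxygen. One level throughout, B3LYP-D3(BJ)/def2-SVP, geometries and harmonic frequencies included; 298.15 K, an ideal gas at 1 atm; in this class one molecule passes through the saddle point; each barrier is taken from the reactant at its lowest located minimum. To reach a free energy of activation the electronic barrier is corrected for zero-point energy, for thermal enthalpy and, through minus the temperature times its change, for entropy. -4.8 kcal/mol: that is the correction of this step, whose barrier is 58.4 kcal/mol in electronic energy and 53.6 kcal/mol in free energy. One molecule keeps its translation and nearly all its rotation: the entropy term alone comes to -2.0 kcal/mol. The class is counted over 46 steps: their median correction is -3.9 kcal/mol, and four in five of them fall between -4.8 kcal/mol and -2.3 kcal/mol; the step told here lies at the lower end of that range. On a further step of the class take 3.9 kcal/mol off the electronic barrier and keep a margin of 1.6 kcal/mol: that held in at least four of five counted steps. Here: 54.5 kcal/mol with the median correction, 53.6 kcal/mol by the calculation: 0.9 kcal/mol apart, inside the margin.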